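Let us start with what is on the board. Here is the step: `O=[N+]([O-])/[CH:3]=[CH:6]/[CH:5]=[CH2:7].C=CC(=O)[CH:9]=[CH2:1]>>C=CC(=O)[C@@H:9]1[CH2:7][CH:5]=[CH:6][C@H:3]([N+](=O)[O-])[CH2:1]1`. C3 carries the nitro group and stands at one end of the chain C3, C6, C5, C7, whose other end, C7, is a bare methylene. In the partner, C9 carries the ketone carbonyl, a second vinyl group sits on the far side of that carbonyl, and C1 is a bare methylene end. We draw in the new bonds: C7-C9 forms and C3-C1 forms. C5-C6 rises to a double bond, while C7-C5, C6-C3 and C9-C1 each drop to a single bond. The product holds a six-membered carbon ring with the nitro group and the ketone still in place. As drawn, from left to right, this step is a Diels-Alder reaction. The path we follow is endo, with the ketone carbonyl s-cis to the reacting C9-C1 double bond.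

How high should the climb be? The forecaster reasoned that the nitro group and the ketone would both withdraw electrons. It thought the two partners would then lack the usual donor-acceptor help, and that should raise the barrier. And how much energy should come back? The forecaster reasoned that pi bonds would be traded for sigma bonds, and that this should release a great deal of energy. It expected the conjugation lost in both partners to trim that release somewhat.

We note that what follows is electronic energy at ωB97M-V/def2-TZVP on geometries from B3LYP-D3(BJ)/def2-SVP in the gas phase wherever nothing else is named, with each barrier counted from the separated molecules. The climb to the saddle point comes out as a 14.4 kcal/mol barrier in electronic energy above the separated molecules at ωB97M-V/def2-TZVP//B3LYP-D3(BJ)/def2-SVP in the gas phase. The blind forecast of 24.0 kcal/mol for the barrier in electronic energy above the separated molecules at ωB97M-V/def2-TZVP//B3LYP-D3(BJ)/def2-SVP in the gas phase was 9.6 kcal/mol too high.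

Now we keep the structures where they are and change the level of theory. On the geometries optimised at B3LYP-D3(BJ)/def2-SVP, the saddle point's and those of the minima on both sides, the barrier in electronic energy above the separated molecules in the gas phase comes to 7.9 kcal/mol at B3LYP-D3(BJ)/def2-SVP, 10.2 kcal/mol at M06-2X/6-31G(d), 14.2 kcal/mol at ωB97X-D/6-311+G(d,p) and 14.4 kcal/mol at ωB97M-V/def2-TZVP. On the board, set against B3LYP-D3(BJ)/def2-SVP, M06-2X/6-31G(d)//B3LYP-D3(BJ)/def2-SVP raises the barrier, counted from the separated molecules, by 2.3 kcal/mol, both in electronic energy in the gas phase. We write beside it that set against B3LYP-D3(BJ)/def2-SVP, ωB97X-D/6-311+G(d,p)//B3LYP-D3(BJ)/def2-SVP raises the barrier, counted from the separated molecules, by 6.3 kcal/mol, both in electronic energy in the gas phase.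

Now we follow the path on to where the step leads. The calculation reaches a reaction energy in electronic energy between the separate, relaxed molecules of the two sides at ωB97M-V/def2-TZVP//B3LYP-D3(BJ)/def2-SVP in the gas phase that comes to -46.7 kcal/mol. The blind forecast of -36.0 kcal/mol for the reaction energy in electronic energy between the separate, relaxed molecules of the two sides at ωB97M-V/def2-TZVP//B3LYP-D3(BJ)/def2-SVP in the gas phase was 10.7 kcal/mol too high. We also find a reaction energy in electronic energy between the minima at the two ends of the path at ωB97M-V/def2-TZVP//B3LYP-D3(BJ)/def2-SVP in the gas phase that comes to -38.9 kcal/mol. Our last entry is a reaction energy in electronic energy between the minima at the two ends of the path at B3LYP-D3(BJ)/def2-SVP in the gas phase that comes to -34.1 kcal/mol.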